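Let us put on the board only what the forecaster could see: the two structures, the bonds that change, the level and the medium. Every number of the calculation stays off the board, since the forecaster had none of them. Here is the step as drawn: `COC(=O)[N:5]=[N+:9]=[N-:1].CC(=O)O[CH:7]=[CH2:2]>>COC(=O)[N:5]1[N:9]=[N:1][C@@H:7](OC(C)=O)[CH2:2]1`.

As drawn, from left to right, this step is a 1,3-dipolar cycloaddition of an azide to an alkene.

Partner A is `COC(=O)[N:5]=[N+:9]=[N-:1]`, which bears N1, N5 and N9, and partner B is `[CH2:2]=[CH:7]OC(C)=O`, which bears C2 and C7.

Let us read the atoms off the drawing. N5 carries the ester group and stands at one end of the azide, N1 stands at the other end, and N9 sits in the middle. C7 carries the acetoxy oxygen, and C2 is the methylene end of the alkene. Two bonds form, N5-C2 and N1-C7. C2-C7 drops to a single bond, and so does N5-N9. The drawn product carries a ring of five atoms.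

Now we follow the forecaster's reasoning. From the structures one would expect the ester group to pull density out of the azide and the acetoxy oxygen to push density into the alkene. The forecaster reasoned that C2 should be the most nucleophilic point and that C7 should best carry positive charge. It expected N5-C2 to be the shorter, more advanced forming bond and N1-C7 to be noticeably longer. The forecaster argued that C7 should have less need to bond early. The forecaster pictured new bonds that would still be long and pi systems that would be only partly disrupted, and it concluded that the transition state should be central. The forecaster thought that the drawn orientation should raise the barrier somewhat; it reasoned that the pairing of these two partners should hold the barrier down.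

With that on the board, we turn to the calculation and begin with the geometry. The optimised structure has N5-C2 at 2.10 Å at the transition state. On that contact, the forecast of 2.12 Å for N5-C2 is 0.02 Å longer than the calculated value and counts as a hit. The other new contact comes next, with N1-C7 at 2.18 Å. The forecast of 2.40 Å for N1-C7 is 0.22 Å longer than the calculated value. For scale, the finished ring carries N5-C2 at 1.46 Å at the product end of the path and N1-C7 at 1.49 Å.

To follow the bonds we need a common scale, and bond orders are Wiberg bond orders in the IAO basis and charges are IAO charges, at B3LYP-D3(BJ)/def2-SVP. In the computed structure we find N5-C2 with a bond order of 0.35 at the transition state and N1-C7 with a bond order of 0.34. Among the bonds of the starting molecules we find N5-N9 with a bond order of 1.36, C2-C7 with a bond order of 1.52 and N9-N1 with a bond order of 2.16. Measured against the whole path, N5-C2 stands at 36% of its change in bond order, and N1-C7 stands at 35% of its change in bond order. N5-C2 and N1-C7 are about equally far along at the transition state. The two forming bonds have made 35% of their change in bond order on average at the transition state. As for the look of the transition state, the blind forecast that the transition state would be central does not hold: the transition state is early. Tracing the route itself, the path has a single stage, and along the path N5-C2 and N1-C7 change together.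

We can also write the frontier orbitals on the board. Comparing the two pairings, the gap from the HOMO of partner A to the LUMO of partner B at B3LYP-D3(BJ)/def2-SVP, 7.6 eV, is larger than the gap from the HOMO of partner B to the LUMO of partner A at B3LYP-D3(BJ)/def2-SVP, 5.5 eV.

Now we come to the energy of the climb. Here the level is ωB97M-V/def2-TZVP//B3LYP-D3(BJ)/def2-SVP in the gas phase, energies are told in electronic energy and a barrier is measured from the separated molecules, save where something else is named. Bending the molecules comes at a price, and the calculation names 24.1 kcal/mol of electronic energy to distort partner A into its transition-state shape at B3LYP-D3(BJ)/def2-SVP in the gas phase. Beside it we write 10.2 kcal/mol of electronic energy to distort partner B into its transition-state shape at B3LYP-D3(BJ)/def2-SVP in the gas phase. The two bent molecules then meet, with an electronic interaction energy of -18.2 kcal/mol between the two distorted partners at the transition state at B3LYP-D3(BJ)/def2-SVP in the gas phase. The 24.1 kcal/mol of electronic energy to distort partner A, the 10.2 kcal/mol of electronic energy to distort partner B and the electronic interaction energy of -18.2 kcal/mol between them add up to the barrier of 16.1 kcal/mol in electronic energy above the separated molecules at B3LYP-D3(BJ)/def2-SVP in the gas phase.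

Across the whole step, the calculation has a reaction energy of -30.7 kcal/mol between the separate, relaxed molecules of the two sides, in electronic energy at ωB97M-V/def2-TZVP//B3LYP-D3(BJ)/def2-SVP in the gas phase. The climb to the transition state comes to a barrier of 23.3 kcal/mol above the separated molecules, in electronic energy at ωB97M-V/def2-TZVP//B3LYP-D3(BJ)/def2-SVP in the gas phase. The blind forecast of 17.0 kcal/mol for the barrier in electronic energy above the separated molecules at ωB97M-V/def2-TZVP//B3LYP-D3(BJ)/def2-SVP in the gas phase lies 6.3 kcal/mol under the calculated value.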